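Question: for the addition of `Br[C:9]#[N+:7][O-:4]` to `CC(=O)/[CH:1]=[CH:8]/C(C)C`, giving `CC(=O)[C@@H:1]1[C:9](Br)=[N:7][O:4][C@H:8]1C(C)C`, describe how the bonds change along the path, where the transition state lies and how high the barrier is.

Answer. Begin with the groups around the reacting atoms. In the three-atom partner, C9 carries the bromine atom and is drawn with a triple bond to N7. N7 bears a formal positive charge, and its neighbour O4 bears a formal negative charge and has nothing else attached. In the enone, C1 is the alkene carbon next to the acetyl group, and C8 is the alkene carbon that carries the isopropyl group. The two substituents stand trans across the double bond.

The product is a five-membered ring, drawn with a double bond between carbon and nitrogen. Comparing the two sides of the equation gives the list of changes. C9-C1 forms, which puts the acetyl-bearing carbon next to the bromine-bearing carbon. O4-C8 forms, which puts the oxygen on the carbon with the isopropyl group. C9-N7 drops to a double bond. C1-C8 drops to a single bond. At the transition state the reacting atoms C1, C9, N7, O4 and C8 make up a ring of five atoms, and the calculation describes the acetyl carbonyl group as s-cis to the reacting C1-C8 double bond.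

Four things are open. Does the path have one stage or several? Where on it does the transition state lie? How far have the two new bonds come there? How high is the barrier?

One convention is needed for the bond data: the bond orders are of Wiberg's kind, in the IAO basis and the charges are IAO charges. A second is needed for the energies: what follows is electronic energy at B3LYP-D3(BJ)/def2-SVP in the gas phase wherever nothing else is named, with each barrier counted from the complex of the two partners.

On the shape of the path, the path has a single stage. As for the position of the saddle point, the transition state lies at 31% of the stretch of the path in which the bonds change, and judged by how far the bond changes have come, the transition state is early. For the two new bonds, the computed bond orders say that at the transition state, C9-C1 and O4-C8 are about equally far along.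

The height of the saddle point comes next. The geometry's own level yields a barrier in electronic energy above the complex of the two partners at B3LYP-D3(BJ)/def2-SVP in the gas phase that comes to 11.7 kcal/mol. A single-point energy on the same geometry gives a barrier in electronic energy above the complex of the two partners at ωB97M-V/def2-TZVP//B3LYP-D3(BJ)/def2-SVP in the gas phase that comes to 15.0 kcal/mol.

Now walk on past the saddle point and look at the two contacts that close the ring, from C9 to C1 and from O4 to C8. In the calculation, at 49% of the stretch of the path in which the bonds change the electronic energy at B3LYP-D3(BJ)/def2-SVP in the gas phase is 8.1 kcal/mol above the complex of the two partners, with C9-C1 at 2.10 Å (bond order 0.47), O4-C8 at 2.14 Å (0.40). The progress of each bond is also located separately: C9-C1 is half changed at 50% of the stretch of the path in which the bonds change, and O4-C8 is half changed at 54% of that stretch.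

What remains is the product end of the stretch. The things to read there are the two new ring bonds, set against ordinary single bonds, and the energy relative to the starting complex. Near the end, at 98% of the stretch of the path in which the bonds change the electronic energy at B3LYP-D3(BJ)/def2-SVP in the gas phase is 30.6 kcal/mol below the complex of the two partners, with C9-C1 at 1.58 Å (bond order 0.94), O4-C8 at 1.61 Å (0.83).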